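Take the reaction as drawn: `CO[c:5]1o[cH:6][cH:1][cH:3]1.Brc1ccc(C[CH:4]=[O:8])cc1>>CO[C@:5]12O[C@H:6]([CH:1]=[CH:3]1)[O:8][C@H:4]2Cc1ccc(Br)cc1`. Start with what sits on the reacting atoms, and you will see four of them matter most. C5 belongs to a five-membered ring with one oxygen, and it carries the methoxy group. C6 is the other ring carbon bonded to that oxygen, and it carries a hydrogen. Between them lie C3, bonded to C5, and C1, bonded to C6. On the partner, C4 is the carbonyl carbon of the aldehyde, bearing one hydrogen and a methylene group that leads to a bromophenyl ring, and O8 is its oxygen.

Which bonds must change? C5-C4 and C6-O8 form. C4-O8 drops to a single bond, C5-C3 and C1-C6 drop to single bonds, and C3-C1 rises to a double bond. As drawn, from left to right, this step is a hetero-Diels-Alder reaction of a diene with a heterodienophile. At the saddle point the reacting atoms form a ring of six atoms, and the shape is exo.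

Where do the structures come from? The saddle point and the minima on both sides were optimised at B3LYP-D3(BJ)/def2-SVP in gas phase, and every other level you meet here is a single point on those geometries. Now you can ask two questions. How high is the barrier, and how far does that number differ from level to level?

Here the level is B3LYP-D3(BJ)/def2-SVP in the gas phase, energies are told in electronic energy and a barrier is measured from the separated molecules, save where something else is named. The geometry's own level gives a 19.9 kcal/mol barrier in electronic energy above the separated molecules at B3LYP-D3(BJ)/def2-SVP in the gas phase. The first single point yields an 18.4 kcal/mol barrier in electronic energy above the separated molecules at B3LYP-D3(BJ)/6-31G(d)//B3LYP-D3(BJ)/def2-SVP in the gas phase. The second yields a 23.0 kcal/mol barrier in electronic energy above the separated molecules at ωB97M-V/def2-TZVP//B3LYP-D3(BJ)/def2-SVP in the gas phase. The third yields a 26.7 kcal/mol barrier in electronic energy above the separated molecules at ωB97X-D/def2-TZVP//B3LYP-D3(BJ)/def2-SVP in the gas phase.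

What about the two sides of the reaction themselves? The geometry's own level gives a reaction energy of 0.1 kcal/mol in electronic energy between the separate, relaxed molecules of the two sides at B3LYP-D3(BJ)/def2-SVP in the gas phase. The first single point yields a reaction energy of -2.0 kcal/mol in electronic energy between the separate, relaxed molecules of the two sides at B3LYP-D3(BJ)/6-31G(d)//B3LYP-D3(BJ)/def2-SVP in the gas phase. The second yields a reaction energy of -3.5 kcal/mol in electronic energy between the separate, relaxed molecules of the two sides at ωB97M-V/def2-TZVP//B3LYP-D3(BJ)/def2-SVP in the gas phase. The third yields a reaction energy of 1.4 kcal/mol in electronic energy between the separate, relaxed molecules of the two sides at ωB97X-D/def2-TZVP//B3LYP-D3(BJ)/def2-SVP in the gas phase.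

Now set each barrier beside the one from the geometry's own level, and keep the same order. Taking the first single point, from B3LYP-D3(BJ)/def2-SVP to B3LYP-D3(BJ)/6-31G(d)//B3LYP-D3(BJ)/def2-SVP the barrier, counted from the separated molecules, falls by 1.5 kcal/mol; both barriers are in electronic energy in the gas phase. For the second, from B3LYP-D3(BJ)/def2-SVP to ωB97M-V/def2-TZVP//B3LYP-D3(BJ)/def2-SVP the barrier, counted from the separated molecules, rises by 3.1 kcal/mol; both barriers are in electronic energy in the gas phase. And for the third, from B3LYP-D3(BJ)/def2-SVP to ωB97X-D/def2-TZVP//B3LYP-D3(BJ)/def2-SVP the barrier, counted from the separated molecules, rises by 6.8 kcal/mol; both barriers are in electronic energy in the gas phase.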